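`CC(=O)[C:9]#[N+:3][O-:1].CC(=O)[C:7]#[CH:4]`

Five atoms make up the ring in which the bonds change: C9, N3 and O1 from one molecule, C7 and C4 from the other. The reaction as drawn is `CC(=O)[C:9]#[N+:3][O-:1].CC(=O)[C:7]#[CH:4]>>CC(=O)[c:9]1[n:3][o:1][c:7](C(C)=O)[cH:4]1`. The molecule that brings C9, N3 and O1 is a nitrile oxide: C9 is triple-bonded to N3, N3 carries a formal positive charge, and O1, bonded to N3, carries a formal negative charge. An acetyl group sits directly on C9. The other molecule is a terminal alkyne, with C7 triple-bonded to C4. C4 carries one hydrogen, and C7 carries a second acetyl group. Two new bonds close the ring: C9-C4 forms between the carbon of the nitrile oxide and the alkyne carbon with the hydrogen, and O1-C7 forms between the oxygen and the alkyne carbon with the acetyl group. In the same step the triple bonds between C9 and N3 and between C4 and C7 each become double bonds, and the formal charges on N3 and O1 are gone. The product has a new five-membered ring of one oxygen, one nitrogen and three carbons, with an acetyl group on two of the carbons and a hydrogen on the third.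

We have computed 42 reactions of this reaction's class ourselves and counted them into a card (the numbers of one class's reactions, counted together); as drawn, each of them is a 1,3-dipolar cycloaddition of a nitrile oxide to an alkyne; all of them pair a nitrile oxide with a terminal alkyne; for each the path counted is the one that bonds the substituted carbon of the alkyne to the oxygen end of the dipole. Energies are electronic energies at ωB97M-V/def2-TZVP//B3LYP-D3(BJ)/def2-SVP in the gas phase; a barrier counts from the separated molecules. 11.2 kcal/mol is the card's median barrier, and 8.6 kcal/mol to 14.7 kcal/mol holds eight of ten of its barriers. Estimating each member by the median of all the others gives a mean absolute error of 2.3 kcal/mol, and 50% of the members come out within two kcal/mol. Estimated from the other members alone, this reaction's barrier is 11.3 kcal/mol. Computed, this reaction's barrier comes to 8.1 kcal/mol. Of the card's barriers eight in ten fill a range, and this one lies under its lower end. The estimate came out 3.2 kcal/mol too high, a miss larger than the card's mean error of 2.3 kcal/mol. At the saddle point, for C9-C4 eight of ten of the card's reactions have 2.10 Å to 2.21 Å, the card estimates 2.16 Å, and the calculation gives 2.13 Å; for O1-C7 eight of ten of the card's reactions have 2.39 Å to 3.02 Å, the card estimates 2.68 Å, and the calculation gives 2.68 Å.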